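Question: which bonds change in this step, and what is its barrier? In `C[S@@:4](=[O:6])[CH2:2][CH2:9]C=O>>C[S:4][OH:6].O=C[CH:9]=[CH2:2]`, S4 carries a methyl group, the doubly bonded O6 and the methylene carbon C2, and C9, next to C2, carries H9, a second hydrogen and the formyl group.

The step drawn here, read from left to right, is a sulfoxide syn elimination.

The reactant `C[S@@:4](=[O:6])[CH2:2][CH2:9]C=O` is an aldehyde as well as a sulfoxide, with C2 and C9 as the two carbons between S4 and the formyl carbon, and S4 is drawn with a defined configuration. H9-C9 breaks and H9 passes to O6, where H9-O6 forms. C2-S4 breaks. C9-C2 rises to a double bond, and S4-O6 drops to a single bond. The products are methanesulfenic acid `C[S:4][OH:6]`, where S4 bears O6 and O6 bears the former H9, and propenal `[CH2:2]=[CH:9]C=O`, with the formyl group on C9 and C2 as its methylene end.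

The level is B3LYP-D3(BJ)/def2-SVP throughout, and the kind of energy is electronic; as its zero a barrier has the reactant at its lowest located minimum; no structure was relaxed in a solvent model: each such model acts on the gas-phase geometries as they are. The barrier of this step is 13.7 kcal/mol in the gas phase, 14.7 kcal/mol in a conductor-like polarizable continuum model of toluene: the change of medium shifts the barrier by +1.0 kcal/mol. Looking at all 106 counted steps of this class, the median shift of the barrier is +1.1 kcal/mol; eight of ten lie between +0.4 kcal/mol and +1.6 kcal/mol; this step, itself counted, lies within that span. Where a further step of this class comes in, to get the barrier in the conductor-like model of toluene, add 1.1 kcal/mol to the one in the gas phase, plus or minus 0.7 kcal/mol, the farthest that the span runs from its median; the margin speaks of the shift alone and leaves open whether the continuum model is right; at 0.7 kcal/mol the margin is over half of the median's 1.1 kcal/mol: the rule says which way the barrier shifts rather than how far. With this step's own numbers the rule reads 13.7 kcal/mol plus 1.1 kcal/mol, or 14.8 kcal/mol; in the conductor-like model of toluene the calculation finds 14.7 kcal/mol, and that leaves 0.1 kcal/mol, inside the margin; without the 1.1 kcal/mol of the rule the gap is 1.0 kcal/mol. The def2-SVP basis is too small for the bonds of oxidised sulfur. On the same geometries the more reliable ωB97M-V/def2-TZVP gives this step a gas-phase barrier of 22.2 kcal/mol.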